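The ring of reacting atoms at the saddle point is read from the labels of the reaction as drawn, `[N-:1]=[N+:6]=[O:2].C[C:8]#[C:4]c1ccccc1Cl>>C[c:8]1[o:2][n:6][n:1][c:4]1-c1ccccc1Cl`: five atoms, N1, N6 and O2 of one molecule and C4 and C8 of the other.

As drawn, from left to right, this step is a 1,3-dipolar cycloaddition of nitrous oxide to an alkyne.

What is each molecule? Nitrous oxide, `[N-:1]=[N+:6]=[O:2]`, is drawn as a chain of three atoms with N6 at its centre, double bonds to N1 and O2, a formal positive charge on N6 and a formal negative charge on N1. The alkyne, `C[C:8]#[C:4]c1ccccc1Cl`, has its triple bond between C4 and C8.

What sits at the reacting atoms? C8 bears a methyl group. C4 bears a phenyl ring with a chlorine atom on the ring carbon next to the point of attachment. N1 and O2, the ends of the nitrous oxide chain, carry no further group.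

Which bonds change? O2-C8 forms, and N1-C4 forms. Each new bond joins one end of the chain to one alkyne carbon.

What is new in the product, `C[c:8]1[o:2][n:6][n:1][c:4]1-c1ccccc1Cl`? It holds a new ring that contains the former triple bond C8-C4 and the former double bonds O2-N6 and N6-N1, and neither nitrogen has a formal charge. C8 now bears O2 beside its methyl group, and C4 bears N1 beside its chlorophenyl group.

Both barriers start from the separated molecules; B3LYP-D3(BJ)/def2-SVP is the level of geometries, harmonic frequencies and energies alike; the gases are ideal, 1 atm each, 298.15 K; in this class two molecules meet at the saddle point. A free energy of activation holds more than the electronic barrier: the changes in zero-point energy and thermal enthalpy, and the entropy change times minus the temperature. In electronic energy the barrier is 25.6 kcal/mol, in free energy 37.8 kcal/mol: this step's correction comes to +12.2 kcal/mol. By itself the entropy term is +12.4 kcal/mol: two molecules that moved freely are one unit at the saddle point, and that motion is now vibration. With 119 of the class's steps counted the median correction is +11.0 kcal/mol; four in five range from +10.5 kcal/mol to +12.3 kcal/mol; the step told here lies inside that range. The class's lesson for a further step: electronic barrier plus 11.0 kcal/mol for the barrier in free energy; a margin of 1.3 kcal/mol covered at least four in five counted steps. Here: 25.6 kcal/mol plus 11.0 kcal/mol makes 36.6 kcal/mol, against 37.8 kcal/mol computed: 1.2 kcal/mol apart, inside the margin.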